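As drawn in `C[CH:2](N)[CH2:3][C:9](N)=O>>C[C:2](N)=[CH2:3].N[CH:9]=O`, C2 carries an amino group, a methyl group and the hydrogen H2; its neighbour C3 is a methylene carbon, and C3 is bonded to C9, the carbonyl carbon of a primary amide group. A class here gathers steps in which the same bonds change; in this step a carbon-hydrogen bond forms, a carbon-carbon bond breaks, a carbon-hydrogen bond breaks and a carbon-carbon single bond becomes a double bond; its fellow members are steps that start from one molecule, from two public data sets, recomputed here. The sorting looks at the changing bonds and at which of them share an atom, at nothing beyond in the molecule; the members hold up to 10 non-hydrogen atoms. The reactant is one open-chain amino amide with the amide carbon at one end of its chain, and the step splits it into two molecules. The hydrogen H2 passes from C2 to C9, so C2-H2 breaks and C9-H2 forms. In the same step C3-C9 breaks, which separates the amide carbon from the chain, and C2-C3 rises to a double bond. At the saddle point the reacting atoms C2, C3, C9 and H2 form a ring of four atoms. One product is the enamine `[CH2:3]=[C:2](C)N`, in which C2 bears the amino and methyl groups and a double bond to the methylene end C3. The other is formamide, `N[CH:9]=O`, in which C9 now bears the former H2 in the position that C3 held. Electronic energies in the gas phase, barriers from the minimum at the reactant end of the path; both levels on geometries from B3LYP-D3(BJ)/def2-SVP. -0.6 kcal/mol: by so much this step's barrier moves from B3LYP/def2-SVP, 74.6 kcal/mol, to B3LYP-D3(BJ)/def2-SVP, 74.0 kcal/mol. Of its class 309 steps are computed alike: for them that move has a median of -0.2 kcal/mol, and eight of ten lie between -0.6 kcal/mol and +0.3 kcal/mol: this step lies at the lower edge of that span. In the median the class hardly moves, by -0.2 kcal/mol: what matters is the allowance; take the barrier at B3LYP/def2-SVP of a next step computed alike and add the median of its class; the barrier at B3LYP-D3(BJ)/def2-SVP should lie within 0.5 kcal/mol of that: it held in eight of ten or more of these steps. Taken as it is, this step's barrier at B3LYP/def2-SVP misses the one at B3LYP-D3(BJ)/def2-SVP by 0.6 kcal/mol; with the median added the sum reads 74.4 kcal/mol and misses by 0.4 kcal/mol: within the allowance. This step belongs to the 309 steps counted.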